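Which bonds change when this sulfine meets this alkyne, and how high is the climb?

Good question, and we can take it slowly. Let us begin at the reactant end of the path, with the reaction as drawn: `O=C(C(F)(F)F)[C:7](C(=O)C(F)(F)F)=[S+:3][O-:1].c1coc([C:5]#[CH:6])n1>>O=C(C(F)(F)F)[C:7]1(C(=O)C(F)(F)F)[S:3][O:1][C:5](c2ncco2)=[CH:6]1`.

Read the left partner atom by atom. C7 carries two trifluoroacetyl groups and a double bond to S3, and S3 carries O1. The formal charges sit on that last pair, plus on S3 and minus on O1. Now the right partner. C5 and C6 are joined by a triple bond. C6 carries one hydrogen, and C5 stands on a five-membered ring that holds one oxygen and one nitrogen. That ring keeps all its bonds as drawn.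

As drawn, from left to right, this step is a 1,3-dipolar cycloaddition of a sulfine (a thiocarbonyl oxide) to an alkyne.

Now compare the two sides of the arrow. Two bonds form: C7-C6 and O1-C5. C7 and S3 stay joined, and C7-S3 drops to a single bond. C5 and C6 stay joined as well, and the drawn triple bond C6-C5 becomes a double bond. O1 stays on S3, and the formal charges on these two atoms are gone. The drawn product therefore holds a ring of five atoms: C7, S3, O1, C5 and C6.

A word on the numbers we are about to meet. For the bonds, the bond orders are of Wiberg's kind, in the IAO basis and the charges are IAO charges. For the energies, unless something else is named, barriers are counted from the complex of the two partners and given in electronic energy, in the gas phase, at B3LYP-D3(BJ)/def2-SVP.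

Put your eye on two pairs of atoms, C7 with C6 and O1 with C5. In the calculation, 2% into the stretch of the path in which the bonds change, the electronic energy at B3LYP-D3(BJ)/def2-SVP in the gas phase stands at 13.9 kcal/mol above the complex of the two partners; C7-C6 is 2.61 Å long (bond order 0.06), O1-C5 is 2.59 Å long (0.05).

Where does the transition state lie? The transition state lies at 39% of the stretch of the path in which the bonds change.

How high does it stand? The calculation gives a barrier of 22.5 kcal/mol above the complex of the two partners, in electronic energy at B3LYP-D3(BJ)/def2-SVP in the gas phase. Beside it stands a barrier of 29.5 kcal/mol above the complex of the two partners, in electronic energy at ωB97M-V/def2-TZVP//B3LYP-D3(BJ)/def2-SVP in the gas phase.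

How far have the bond changes come at that point? Judged by how far the bond changes have come at the transition state, 32% on average (under 40% early, over 60% late), the transition state is early; the per cent of the stretch says where it lies on the way, which is another measure.

The path runs in one stage.

Beyond the transition state, return to C7-C6 and O1-C5. 49% into the stretch of the path in which the bonds change, the electronic energy at B3LYP-D3(BJ)/def2-SVP in the gas phase stands at 21.0 kcal/mol above the complex of the two partners; C7-C6 is 2.01 Å long (bond order 0.54), O1-C5 is 2.08 Å long (0.39). At 49% of that stretch the path is not yet at its end: the energy there lies 76.6 kcal/mol above the minimum at the product end of the path. The computed step carries a -55.6 kcal/mol reaction energy between the minima at the two ends of the path, in electronic energy at B3LYP-D3(BJ)/def2-SVP in the gas phase. The def2-SVP basis is too small for the bonds of oxidised sulfur. This step's reaction energy is better taken from ωB97M-V/def2-TZVP, which on the same geometries gives -51.5 kcal/mol.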